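Bonds to make and to break, with the labels of `COC(=O)C[c:5]1[n:6][n:11][cH:3][n:4][n:9]1.[CH:7]#[CH:1]>>COC(=O)C[C@@:5]12[N:6]=[N:11][C@@H:3]([N:4]=[N:9]1)[CH:1]=[CH:7]2`: C5-C7 and C3-C1 form, and nothing is drawn as breaking. The step drawn here, read from left to right, is a Diels-Alder reaction of an azine with an alkyne. The azine `COC(=O)C[c:5]1[n:6][n:11][cH:3][n:4][n:9]1` is a six-membered ring of four nitrogens and two carbons. Going round it, C5 is bonded to N6 and N9, C3 is bonded to N11 and N4, and the links N6-N11 and N4-N9 complete the circuit. C5 carries the side chain, a methylene joined to a methyl ester group, and C3 carries a hydrogen. The alkyne `[CH:7]#[CH:1]` is acetylene: C7 and C1 joined by a triple bond, with one hydrogen on each. The product `COC(=O)C[C@:5]12[CH:7]=[CH:1][C@H:3]([N:4]=[N:9]1)[N:11]=[N:6]2` is a single bicyclic molecule with C5 and C3 as bridgeheads, linked by three two-atom bridges: N6-N11, N4-N9 and C7-C1. C5-N6, C5-N9, N4-C3 and N11-C3 each drops to a single bond. N6-N11 and N9-N4 each rises to a double bond. C7-C1 is drawn as a double bond on the product side. There, C5 has bonds to the methylene carbon, N6, N9 and C7, and C3 has bonds to its hydrogen, N4, N11 and C1. The energies are electronic, in the gas phase; one set of geometries, optimised at B3LYP-D3(BJ)/def2-SVP, serves both levels; a reaction energy is the difference between the separate, relaxed molecules of the two sides. From M06-2X/def2-TZVP to ωB97M-V/def2-TZVP this step's reaction energy goes from -39.6 kcal/mol to -41.5 kcal/mol, a shift of -1.9 kcal/mol. Over 182 counted steps of this class, the shift has a median of -3.1 kcal/mol, eight of ten from -4.0 kcal/mol to -2.2 kcal/mol; this step, one of those counted, lies over that span. On a further step of the class, the class's rule gives that step's reaction energy at ωB97M-V/def2-TZVP as the one at M06-2X/def2-TZVP less 3.1 kcal/mol, give or take 0.9 kcal/mol, that span's farthest reach from its median; it is the shift's spread that the margin measures: how near either level comes to the true value is another matter. This step by the rule: -39.6 kcal/mol less 3.1 kcal/mol comes to -42.7 kcal/mol; the calculation at ωB97M-V/def2-TZVP has -41.5 kcal/mol, a gap of 1.2 kcal/mol, outside the margin; without the median shift the two values lie 1.9 kcal/mol apart.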